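`[CH2:6]1[O:7][CH2:4][C@H:2]([NH:3]c2cc(ccn2)-c2n(-c3ccc4ccccc4c3)c([nH]n2)=O)[CH2:1][CH2:5]1`

We start with the saturated ring C2-C4-O7-C6-C5-C1, the part that moves, and we draw the whole molecule around it: `[CH2:6]1[O:7][CH2:4][C@H:2]([NH:3]c2cc(ccn2)-c2n(-c3ccc4ccccc4c3)c([nH]n2)=O)[CH2:1][CH2:5]1`. No bond forms or breaks: this is a tetrahydropyran ring moving out of its chair. On the board, O7 sits between C4 and C6, and N3 joins C2 to a pyridine that carries the triazolone and its naphthalene. N3 on C2 is equatorial in the starting chair. The structures and energies were obtained with a neural network potential, OrbMol v2. Before any figure came back, a forecast went up beside the drawing.

The forecaster took the change of cyclohexane from chair to twist-boat as the baseline and reasoned that O7, bare of hydrogens, removed some eclipsing and softened the torsions about its bonds, which pointed to a barrier near the carbocyclic one or a little under it. N3 looked comfortable at the start, since nitrogen is compact and its aryl group points away from the ring. In the twist-boat, the forecaster reasoned, C2 could hold N3 in a pseudo-equatorial position, leaving only a small penalty from flagpole or eclipsing contacts. The forecaster mistakenly placed the amino hydrogen near O7, though an equatorial N3 lies anti to that oxygen and holds the hydrogen out of reach, and allowed that turning about C2-C4 could adjust that supposed weak contact and offset a little of the penalty. The pyridine, triazolone and naphthalene parts seemed remote and were left to ride along, with N3 still conjugated to the pyridine. The top of the climb was placed at a half-chair-like structure with eclipsing around C1, C5 and C6, away from the substituent. From all this the forecaster committed to one figure for the barrier and another for the endpoint.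

Now we turn to the calculated path. The potential stands in for ωB97M-V with def2-TZVPD. A chair lies at the start and a boat-like form at the end. The ring's puckering amplitude moves from 0.57 Å through 0.58 Å in the transition state to 0.78 Å. The measure is gas-phase electronic energy, from the starting minimum. Leaving the chair, the ring makes a climb of 11.0 kcal/mol to the saddle point. The barrier rests on a single initial conformer. For the barrier the guess was 10.3 kcal/mol, 0.7 kcal/mol too low. The step ends 5.7 kcal/mol above its start, and from there the ring faces a return barrier of 5.3 kcal/mol. The guess for end minus start, 5.4 kcal/mol, was 0.3 kcal/mol too low. Other ways out of this chair, and the other chair, were not computed.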